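Exam question: for the step `[CH:6]#[N+:8][O-:3].O=C1C=CC(=O)[CH:7]=[C:5]1F>>O=C1C=CC(=O)[C@H:7]2[CH:6]=[N:8][O:3][C@@:5]12F`, how high is the barrier, and how far does the number differ from level to level, when the structures are optimised at a single level?

Answer: two bonds have to be made, C6-C7 and O3-C5. C6 is the carbon of `[CH:6]#[N+:8][O-:3]` that carries hydrogen and is bonded to N8, and O3 is the oxygen on N8. C7 and C5 are the doubly bonded ring carbons of `O=C1C=CC(=O)[CH:7]=[C:5]1F`, and C5 bears the fluorine. No bond breaks in the drawing: C7-C5 drops to a single bond, and C6-N8 is drawn triple on the left and double on the right.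

The step drawn here, read from left to right, is a 1,3-dipolar cycloaddition of a nitrile oxide to an alkene.

At the saddle point the reacting atoms form a ring of five atoms. This saddle point and the minima on both sides were optimised at B3LYP-D3(BJ)/def2-SVP, and every other level here is a single point on those geometries. What barrier and what reaction energy belong to the step, and how far from them do the other levels stand?

What follows is electronic energy at B3LYP-D3(BJ)/def2-SVP in the gas phase, with each barrier counted from the separated molecules, wherever nothing else is named. The calculation gives a barrier of 7.7 kcal/mol in electronic energy above the separated molecules at B3LYP-D3(BJ)/def2-SVP in the gas phase, beside a -39.2 kcal/mol reaction energy in electronic energy between the separate, relaxed molecules of the two sides at B3LYP-D3(BJ)/def2-SVP in the gas phase.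

What comes when one basis set is exchanged for another and the method stays? On those geometries the step comes to a barrier of 6.0 kcal/mol in electronic energy above the separated molecules at B3LYP-D3(BJ)/6-31G(d)//B3LYP-D3(BJ)/def2-SVP in the gas phase, beside a -43.6 kcal/mol reaction energy in electronic energy between the separate, relaxed molecules of the two sides at B3LYP-D3(BJ)/6-31G(d)//B3LYP-D3(BJ)/def2-SVP in the gas phase. With B3LYP-D3(BJ)/def2-SVP as the reference, B3LYP-D3(BJ)/6-31G(d)//B3LYP-D3(BJ)/def2-SVP gives a barrier, counted from the separated molecules, that is 1.7 kcal/mol lower, in electronic energy in the gas phase.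

And when the original basis set stays and the method is exchanged? Here the step has a barrier of 11.2 kcal/mol in electronic energy above the separated molecules at ωB97X-D/def2-SVP//B3LYP-D3(BJ)/def2-SVP in the gas phase, paired with a -46.1 kcal/mol reaction energy in electronic energy between the separate, relaxed molecules of the two sides at ωB97X-D/def2-SVP//B3LYP-D3(BJ)/def2-SVP in the gas phase. With B3LYP-D3(BJ)/def2-SVP as the reference, ωB97X-D/def2-SVP//B3LYP-D3(BJ)/def2-SVP gives a barrier, counted from the separated molecules, that is 3.5 kcal/mol higher, in electronic energy in the gas phase.

That same method now receives a different basis set. On the same geometries the step has a barrier of 14.2 kcal/mol in electronic energy above the separated molecules at ωB97X-D/def2-TZVP//B3LYP-D3(BJ)/def2-SVP in the gas phase, paired with a -42.0 kcal/mol reaction energy in electronic energy between the separate, relaxed molecules of the two sides at ωB97X-D/def2-TZVP//B3LYP-D3(BJ)/def2-SVP in the gas phase. With B3LYP-D3(BJ)/def2-SVP as the reference, ωB97X-D/def2-TZVP//B3LYP-D3(BJ)/def2-SVP gives a barrier, counted from the separated molecules, that is 6.5 kcal/mol higher, in electronic energy in the gas phase.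

Holding that basis set, the next question concerns another method. The step then has a barrier of 9.5 kcal/mol in electronic energy above the separated molecules at PBE0-D3(BJ)/def2-TZVP//B3LYP-D3(BJ)/def2-SVP in the gas phase, beside a -43.7 kcal/mol reaction energy in electronic energy between the separate, relaxed molecules of the two sides at PBE0-D3(BJ)/def2-TZVP//B3LYP-D3(BJ)/def2-SVP in the gas phase. With B3LYP-D3(BJ)/def2-SVP as the reference, PBE0-D3(BJ)/def2-TZVP//B3LYP-D3(BJ)/def2-SVP gives a barrier, counted from the separated molecules, that is 1.8 kcal/mol higher, in electronic energy in the gas phase.

One level remains, and it differs from the reference in method and in basis set alike. What does it give? On the same geometries the step comes to a barrier of 12.5 kcal/mol in electronic energy above the separated molecules at M06-2X/6-311+G(d,p)//B3LYP-D3(BJ)/def2-SVP in the gas phase, beside a -46.2 kcal/mol reaction energy in electronic energy between the separate, relaxed molecules of the two sides at M06-2X/6-311+G(d,p)//B3LYP-D3(BJ)/def2-SVP in the gas phase. With B3LYP-D3(BJ)/def2-SVP as the reference, M06-2X/6-311+G(d,p)//B3LYP-D3(BJ)/def2-SVP gives a barrier, counted from the separated molecules, that is 4.8 kcal/mol higher, in electronic energy in the gas phase.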